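Student: When somebody quotes "the barrier" of this cycloaddition, which number do they mean?

Tutor: Look at the two molecules before any number. In `Br[c:5]1o[cH:7][cH:6][cH:9]1` the five-membered ring holds one oxygen; C5 and C7 are the two carbons next to it, C5 carries the bromine and C7 a hydrogen. In `N#C[CH:1]=[CH2:8]` the cyano group stands on C1, and C8 is the methylene end. To reach `N#C[C@H:1]1[C@@H:7]2O[C@@:5](Br)([CH:9]=[CH:6]2)[CH2:8]1`, C5-C8 forms and C7-C1 forms, C9-C6 rises to a double bond, and C8-C1 drops to a single bond. The reacting atoms make a ring of six at the endo transition state.

The forecaster reasoned that the furan ring would have to give up its cyclic stabilisation on the way up. It thought the bromine should do the diene no great service, and it expected a raised barrier for that reason. For the reaction energy, the forecaster argued that the trade of two pi bonds for two sigma bonds should be offset by that same loss in the bicyclic product.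

Now the conventions: the level is ωB97M-V/def2-TZVP//B3LYP-D3(BJ)/def2-SVP in the gas phase and the energies are given in electronic energy, unless something else is named; a barrier is counted from the separated molecules. The saddle point stands at a barrier in electronic energy above the separated molecules at ωB97M-V/def2-TZVP//B3LYP-D3(BJ)/def2-SVP in the gas phase that comes to 18.0 kcal/mol. On that height, the blind forecast of 24.0 kcal/mol for the barrier in electronic energy above the separated molecules at ωB97M-V/def2-TZVP//B3LYP-D3(BJ)/def2-SVP in the gas phase was 6.0 kcal/mol too high. Across the whole step comes a -17.8 kcal/mol reaction energy in electronic energy between the separate, relaxed molecules of the two sides at ωB97M-V/def2-TZVP//B3LYP-D3(BJ)/def2-SVP in the gas phase. The blind forecast of -10.0 kcal/mol for the reaction energy in electronic energy between the separate, relaxed molecules of the two sides at ωB97M-V/def2-TZVP//B3LYP-D3(BJ)/def2-SVP in the gas phase was 7.8 kcal/mol too high.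

That is one way of quoting the barrier. Zero-point energy is the vibrational energy that a molecule keeps even in its lowest state. With it included, the calculation has a barrier in electronic energy with zero-point energy above the separated molecules at ωB97M-V/def2-TZVP//B3LYP-D3(BJ)/def2-SVP in the gas phase that comes to 19.3 kcal/mol. The next kind of energy brings a barrier in enthalpy above the separated molecules at ωB97M-V/def2-TZVP//B3LYP-D3(BJ)/def2-SVP in the gas phase that comes to 18.6 kcal/mol. Then the free energy: going from electronic energy to free energy (harmonic, 1 atm) at B3LYP-D3(BJ)/def2-SVP in the gas phase raises the barrier, counted from the separated molecules, by 14.2 kcal/mol. With the low modes treated separately, the same saddle point is quoted as a barrier in free energy (low modes after Grimme, 1 atm) above the separated molecules at ωB97M-V/def2-TZVP//B3LYP-D3(BJ)/def2-SVP in the gas phase that comes to 32.6 kcal/mol. A change of standard state leads to a barrier in free energy (low modes after Grimme, 1 M) above the separated molecules at ωB97M-V/def2-TZVP//B3LYP-D3(BJ)/def2-SVP in the gas phase that comes to 30.7 kcal/mol.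

The other choice is the starting point of the count. The two partners can settle into a complex, and from there one finds a barrier in electronic energy above the complex of the two partners at ωB97M-V/def2-TZVP//B3LYP-D3(BJ)/def2-SVP in the gas phase that comes to 22.5 kcal/mol. At the level of the geometry, counted from the complex of the two partners the barrier in electronic energy at B3LYP-D3(BJ)/def2-SVP in the gas phase is 5.8 kcal/mol higher than counted from the separated molecules. Keep basis-set superposition in mind: with a double-zeta basis, partners that sit close use each other's basis functions, so the complex and the saddle point both come out a few kcal/mol too low relative to the separated molecules.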